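In the diazo compound `COC(=O)[C:6](C#N)=[N+:3]=[N-:7]` the carbon C6 bears a methyl ester group and a cyano group, and it carries no hydrogen. Its neighbour N3 is the central atom of the diazo unit and has the formal positive charge, while the terminal atom N7 has the formal negative charge. The alkene `[CH:2]1=[CH:1]C1` is cyclopropene: C1 and C2 are the two carbons of its double bond, each bears one hydrogen, and both are bonded to the same methylene carbon, in a ring of three atoms as drawn. The reaction as drawn is `COC(=O)[C:6](C#N)=[N+:3]=[N-:7].C1[CH:1]=[CH:2]1>>COC(=O)[C@:6]1(C#N)[N:3]=[N:7][C@@H:2]2C[C@H:1]12`. As drawn, from left to right, this step is a 1,3-dipolar cycloaddition of a diazo compound to an alkene. Two bonds form between the molecules: C6-C1 joins the substituted carbon of the diazo compound to one alkene carbon, and N7-C2 joins the terminal nitrogen to the other alkene carbon. C6-N3, a double bond in the diazo compound as drawn, drops to a single bond. C1-C2 drops to a single bond in the same step. N3-N7 is drawn as a double bond on both sides of the arrow. In the product a new ring of five atoms, C6, N3, N7, C2 and C1, shares the edge C1-C2 with the ring of three atoms; C6 bears the ester group, the cyano group, N3 and C1, and the two nitrogens carry no formal charge. At the saddle point the reacting atoms form a ring of five atoms, and the ester carbonyl group is s-cis to the reacting double bond C6-N3. Both barriers are electronic energies in the gas phase, counted from the separated molecules, on geometries from B3LYP-D3(BJ)/def2-SVP. From B3LYP-D3(BJ)/def2-SVP to B3LYP-D3(BJ)/def2-TZVP this step's barrier goes from 8.4 kcal/mol to 11.3 kcal/mol: by +2.9 kcal/mol. Among the 633 steps of its class computed alike the median move is +2.9 kcal/mol; between +2.1 kcal/mol and +4.3 kcal/mol lie eight of ten: this step lies inside that span. The barrier at B3LYP-D3(BJ)/def2-SVP with the class's median added came within 1.4 kcal/mol of the barrier at B3LYP-D3(BJ)/def2-TZVP in eight of ten or more of these steps: allow for as much on a next step of the class. Held against this step: the sum, 11.3 kcal/mol, lies 0.0 kcal/mol from the barrier at B3LYP-D3(BJ)/def2-TZVP, 11.3 kcal/mol: inside the allowance.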